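The forecaster judged the alkene a mediocre dipolarophile at first sight. The step as drawn is `C/[N+:4]([CH2-:5])=[CH:1]\C.C/[CH:8]=[CH:9]/CC#N>>C[N:4]1[CH2:5][C@@H:8](C)[C@H:9](CC#N)[C@H:1]1C`. The step drawn here, read from left to right, is a 1,3-dipolar cycloaddition of an azomethine ylide to an alkene. Partner A is `[CH2-:5]/[N+:4](C)=[CH:1]/C`, which bears C1, N4 and C5, and partner B is `C/[CH:8]=[CH:9]/CC#N`, which bears C8 and C9.

What can be read off the drawing? C1-C9 and C5-C8 are the two bonds that form, and they close a ring of five atoms around N4. In partner A, C5 is a bare methylene end and C1 carries a methyl group. In partner B, C8 carries a methyl group and C9 carries the cyanomethyl group.

How high should the barrier be? The forecaster reasoned that the methylene spacer kept the cyano group out of conjugation with the double bond. It concluded that the alkene would behave as an unactivated olefin, with a barrier above that of an electron-poor alkene. The ylide was expected to be a very reactive dipole with a small energy gap to the alkene, and that gap should keep the barrier in check. The forecaster judged from these two thoughts what the barrier would be.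

Which new bond should be the shorter one at the transition state? The forecaster reasoned that the unsubstituted end C5 would be the more exposed and more nucleophilic terminus. It reasoned that C5-C8 would be further advanced and shorter because C8 bore only a methyl group. C1-C9 was expected to lag because it joined the methyl-bearing ylide carbon to the carbon with the larger cyanomethyl group.

Where on the path should the saddle point lie? The forecaster expected both forming bonds to be still long there and the two partners to stay close to their relaxed shapes. It concluded that the transition state would sit on the early side of the path.

What does the calculation make of the barrier? Unless the sentence names something else, read every energy as electronic energy at M06-2X/def2-TZVP on geometries from B3LYP-D3(BJ)/def2-SVP in the gas phase and every barrier as measured from the separated molecules. The saddle point stands at a 3.0 kcal/mol barrier in electronic energy above the complex of the two partners at M06-2X/def2-TZVP//B3LYP-D3(BJ)/def2-SVP in the gas phase. The same saddle point comes out with a -3.1 kcal/mol barrier in electronic energy above the separated molecules at M06-2X/def2-TZVP//B3LYP-D3(BJ)/def2-SVP in the gas phase. The blind forecast of 16.0 kcal/mol for the barrier in electronic energy above the separated molecules at M06-2X/def2-TZVP//B3LYP-D3(BJ)/def2-SVP in the gas phase came out 19.1 kcal/mol too high. The separated molecules first bind to a complex that lies 6.1 kcal/mol below them; the saddle point lies above that complex and below the separated molecules: hence the minus sign.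

And the complete step? Beyond the saddle point the path ends at a -74.4 kcal/mol reaction energy in electronic energy between the separate, relaxed molecules of the two sides at M06-2X/def2-TZVP//B3LYP-D3(BJ)/def2-SVP in the gas phase.

What does reaching the saddle point cost the two partners? The electronic distortion energy of partner B at B3LYP-D3(BJ)/def2-SVP in the gas phase, 5.1 kcal/mol, is larger than that of partner A, 4.0 kcal/mol. Their contact at that point brings an electronic interaction energy of -15.4 kcal/mol between the two distorted partners at the transition state at B3LYP-D3(BJ)/def2-SVP in the gas phase.

Now the two new bonds. The optimised saddle point has C1-C9 at 2.58 Å at the transition state. The forecast of 2.38 Å for C1-C9 came out 0.20 Å too short. The other new bond comes in with C5-C8 at 2.51 Å. The forecast of 2.20 Å for C5-C8 came out 0.31 Å too short. The finished ring has C1-C9 at 1.55 Å at the product end of the path and C5-C8 at 1.56 Å.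

Does charge pass between the partners on the way up? Bond orders are Wiberg bond orders in the IAO basis and charges are IAO charges, at B3LYP-D3(BJ)/def2-SVP. Partner A has given up 0.15 e of charge at the transition state, and partner B has taken up 0.15 e of charge at the transition state.

How far has the bonding come at the saddle point? The new bonds show a bond order of 0.19 for C1-C9 at the transition state and a bond order of 0.22 for C5-C8. The bonds of the old framework show a bond order of 1.34 for C1-N4, a bond order of 1.68 for C9-C8 and a bond order of 1.33 for C5-N4. C1-C9 stands at 17% of its change in bond order, and C5-C8 stands at 19% of its change in bond order. The two forming bonds have made 18% of their change in bond order on average. The blind forecast that the transition state would be early holds: this is an early transition state.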